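On seeing `O=C1Nc2cc(C(F)(F)F)ccc2[C@@]1(c1cccc(Cl)c1)[OH:5].CN(C)c1cc[n+:6]([C:3](C)=O)cc1.CC(C)C(=O)[O-:7]>>C[C:3](=O)[O:5][C@@]1(c2cccc(Cl)c2)C(=O)Nc2cc(C(F)(F)F)ccc21.CC(C)C(=O)[OH:7].CN(C)c1cc[n:6]cc1` the forecaster thought the acetyl dimethylaminopyridinium a very strong electrophile. The forecaster had the drawings, the bonds that change, the method and the questions, but no number.

I read the drawing for myself. C3 is the acetyl carbon, bonded to the ring nitrogen N6. O5 is the hydroxyl oxygen of the substrate, and it carries H5. O7 is an oxygen of the isobutyrate, and it bears the negative charge as drawn. I write the changes down. O5-C3 forms. H5-O7 forms. C3-N6 breaks. O5-H5 breaks. The change drawn is an acyl transfer from an acyl pyridinium ion to an alcohol, with a carboxylate taking the proton.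

What will the step cost? I follow the forecaster one item at a time. The reactants should lie tightly bound as an ion pair. The forecaster reasoned that this attraction would raise the barrier. The forecaster reasoned that the carboxylate charge would have to reach the acyl group through the alcohol oxygen. The forecaster mistakenly thought the dimethylamino group would help by making the pyridine a stable leaving group, but this donor makes the pyridine more basic and so a poorer leaving group. The forecaster expected further help from the loss of charge in the neutral products. The forecaster judged the hydroxyl group more acidic than an ordinary tertiary alcohol, but it thought the oxygen less nucleophilic. The forecaster concluded with one figure for the barrier.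

Then the proton. The forecaster reasoned that an alkoxide was a stronger base than a carboxylate. The forecaster reasoned that O5 could bond to C3 only once it had given up much of its proton. At the saddle point the proton should be past the midpoint and closer to O7, though shared. The forecaster guessed a length for H5-O7 and a length for O5-H5.

Now I turn to the calculation. Both geometries and energies are those of OrbMol v2, which is a neural network potential. The potential imitates ωB97M-V with def2-TZVPD. A small network taught on like steps at the potential's target DFT level adjusted the electronic energies and left the geometries unchanged. Values are gas-phase electronic energy, measured from the path's first minimum; at the reactant end the molecules form a single complex. For this step I find a barrier of 7.4 kcal/mol. The blind forecast of 13.0 kcal/mol for the barrier lies 5.6 kcal/mol over the calculated value. A single arrangement and conformer of the partners was followed, and a lower one is not ruled out.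

What about the step as a whole? I note a reaction energy of -14.6 kcal/mol between the two end minima, where the products remain together as one complex.

The acetyl carbon comes next. In the reactant I find C3-N6 at 1.45 Å at the reactant end of the path. The saddle point has C3-N6 measuring 1.51 Å at the saddle point and an O5-C3 distance of 2.05 Å in the transition structure. The product has an O5-C3 separation of 1.37 Å at the end of the path. GFN2-xTB supplied the bond orders, of Wiberg's kind. Around C3 I read an O5-C3 bond order of 0.28 at the saddle point and a C3-N6 bond order of 0.85.

The proton remains. Around H5 I read an O5-H5 bond order of 0.20 and an H5-O7 bond order of 0.63. I take the O5 side now. The reactant has an O5-H5 length of 1.02 Å in the path's first minimum. The saddle point has O5-H5 of length 1.42 Å. The guess of 1.29 Å for O5-H5 is 0.13 Å shorter than the calculated value.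

I take the O7 side. The product has H5-O7 of length 0.98 Å at the path's end. The saddle point has H5-O7 measuring 1.06 Å. The forecast of 1.14 Å for H5-O7 is 0.08 Å longer than the calculated value. Electronic energies contain no zero-point energy, and a hydrogen moves in this step. The path ends with the pyridine off the carbon, and a shallow adduct in between cannot be ruled out at the reference level.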